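Start with the groups at the reacting atoms. On the left stand `CC(=O)[C:2]#[N+:6][O-:7]` and `c1ccc([C:9]#[CH:8])nc1`; on the right stands `CC(=O)[c:2]1[n:6][o:7][cH:8][c:9]1-c1ccccn1`. The step drawn here, read from left to right, is a 1,3-dipolar cycloaddition of a nitrile oxide to an alkyne.

In the nitrile oxide, C2 carries an acetyl group and is triple-bonded to N6. N6 bears the formal positive charge and is bonded to O7, which bears the formal negative charge. In the alkyne, C9 carries a pyridine ring, attached through the ring carbon next to the ring nitrogen, and C8 at the other end of the triple bond carries one hydrogen. The product is one neutral molecule built on an isoxazole ring of five atoms: C2, N6, O7, C8 and C9. Two bonds form. C2-C9 is a new carbon-carbon bond between the acetyl-bearing carbon and the pyridine-bearing carbon, and O7-C8 is a new bond that closes the ring. The carbon-nitrogen and carbon-carbon triple bonds of the left side stand in the product as ring bonds, no longer triple. The acetyl group and the pyridine ring end up on neighbouring ring carbons, and the hydrogen on C8 stands next to the ring oxygen.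

Both levels are run on one set of geometries, from B3LYP-D3(BJ)/def2-SVP; all energies are electronic energies in the gas phase; a reaction energy is the difference between the separate, relaxed molecules of the two sides. At B3LYP-D3(BJ)/def2-SVP this step's reaction energy is -86.3 kcal/mol; at ωB97M-V/def2-TZVP it is -88.4 kcal/mol; that is a shift of -2.1 kcal/mol. Within the class, over 231 counted steps, the median shift is -3.5 kcal/mol, with eight of ten between -4.5 kcal/mol and -2.6 kcal/mol; this step is among those counted and lies over that span. Given a further step of the class, take 3.5 kcal/mol off the value at B3LYP-D3(BJ)/def2-SVP, and the result estimates that step's reaction energy at ωB97M-V/def2-TZVP, allowing 1.0 kcal/mol, as far as that span reaches from the median; that margin is on the change of level alone. Worked on this step, -86.3 kcal/mol less 3.5 kcal/mol makes -89.8 kcal/mol, against -88.4 kcal/mol at ωB97M-V/def2-TZVP; the difference, 1.4 kcal/mol, is outside the margin.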